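`N#C[C:7]#[N+:5][O-:2].CS[CH:3]=[CH2:4]`

Look at the two structures with me and try what a forecaster tried, with nothing but the drawing to go on. Its first thought: the forecaster reasoned that the cyano group on C7 should leave the three-atom partner short of electrons and pull its empty orbital down. The forecaster argued that the sulfur lone pair should feed the double bond of the other molecule. It reasoned that the flow of electrons would run from the filled orbital of the alkene into the empty orbital of the three-atom partner.

What did that mean for the barrier? With both molecules tuned toward each other in this way, the forecaster expected the climb out of the complex of the two to be an easy one for a ring closure of this kind.

What about the geometry? The forecaster thought that the carbon-carbon contact would be carried by the orbital pairing and should be the tighter of the two at the saddle point. It reasoned that the oxygen-carbon contact should stay more open, since the sulfur-bearing carbon was expected to take up positive character. And where on the path would the saddle point sit? The forecaster reasoned that two sigma bonds bought with two pi bonds should release plenty of energy. From that, and from the reactivity it assumed for the three-atom partner, it expected an early transition state.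

That is the whole of the reasoning from the drawing. Now let us fix names and walk through the calculation. Here is the reaction with its labels: `N#C[C:7]#[N+:5][O-:2].CS[CH:3]=[CH2:4]>>CS[C@H:3]1[O:2][N:5]=[C:7](C#N)[CH2:4]1`. For the names, partner A is `N#C[C:7]#[N+:5][O-:2]`, which bears O2, N5 and C7, and partner B is `[CH2:4]=[CH:3]SC`, which bears C3 and C4. You can read the bookkeeping off the drawing: C7-C4 forms and O2-C3 forms, so a ring of five atoms closes in the product, with the methylthio group on C3 next to the ring oxygen and the cyano group still on C7.

Start with the geometry, as you always can before any energy is mentioned. How long is the carbon-carbon contact? The optimised saddle point has a C7-C4 distance of 2.21 Å at the transition state, on its way to a C7-C4 distance of 1.51 Å at the product end of the path. On that length, the blind forecast of 2.15 Å for C7-C4 at the transition state is 0.06 Å shorter than the calculated value and counts as a hit.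

And the contact to oxygen? Here the saddle point shows an O2-C3 distance of 2.64 Å, and the ring ends with an O2-C3 distance of 1.45 Å at the product end of the path. The blind forecast of 2.45 Å for O2-C3 at the transition state is 0.19 Å shorter than the calculated value.

Lengths are one way of looking at a bond; bond orders are another. A word on definitions before you use them: charges are IAO charges and bond orders are Wiberg bond orders in the IAO basis, at B3LYP-D3(BJ)/def2-SVP. How far have the new bonds come? In the calculation, C7-C4 has made 28% of its change in bond order at the transition state, and O2-C3 has made 15% of its change in bond order. Pooling the two, on average the two forming bonds stand at 21% of their change in bond order. The bonds that were there from the start can be asked as well: you find C7-N5 with a bond order of 1.99 and C4-C3 with a bond order of 1.63. As to where the saddle point stands on the path, the blind forecast that the transition state would be early holds: this is an early transition state.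

Now you need energies, and with them a convention: what follows is electronic energy at ωB97M-V/def2-TZVP on geometries from B3LYP-D3(BJ)/def2-SVP in the gas phase wherever nothing else is named, with each barrier counted from the complex of the two partners. What does the ring closure give back? Computed from one end of the path to the other, you get a reaction energy in electronic energy between the minima at the two ends of the path at ωB97M-V/def2-TZVP//B3LYP-D3(BJ)/def2-SVP in the gas phase that comes to -49.1 kcal/mol.

What does it cost to bring the two molecules into the shape they have at the saddle point? This is a separate bookkeeping with its own starting point: the 17.1 kcal/mol of electronic energy to distort partner A, the 2.6 kcal/mol of electronic energy to distort partner B and the electronic interaction energy of -14.7 kcal/mol between them add up to the barrier of 5.0 kcal/mol in electronic energy above the separated molecules at B3LYP-D3(BJ)/def2-SVP in the gas phase.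

That leaves the question you have been waiting for. How high is the climb from the complex? The answer is a 14.1 kcal/mol barrier in electronic energy above the complex of the two partners at ωB97M-V/def2-TZVP//B3LYP-D3(BJ)/def2-SVP in the gas phase. Set against it, the blind forecast of 10.0 kcal/mol for the barrier in electronic energy above the complex of the two partners at ωB97M-V/def2-TZVP//B3LYP-D3(BJ)/def2-SVP in the gas phase lies 4.1 kcal/mol under the calculated value.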